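Question: for the ring closure `[H]/[N:5]=[C:8](\N)N/[C:4](N)=[CH:1]/N>>N[C@:8]12N[C@@:4]1(N)[C@H:1](N)[NH:5]2`, how high is the barrier, and how much does that number move when the level of theory changes?

Answer. Start with the groups on the reacting atoms of `[H]/[N:5]=[C:8](\N)N/[C:4](N)=[CH:1]/N`. N5 is an imine nitrogen that carries one hydrogen and is double-bonded to C8. C8 carries an amino group and an NH bridge, and that bridge leads on to C4. C4 bears an amino group of its own and is double-bonded to C1, a carbon with one hydrogen and one amino group. So two double bonds hang on one bridging nitrogen, and every carbon involved holds at least one nitrogen substituent.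

In the product `N[C@:8]12N[C@@:4]1(N)[C@H:1](N)[NH:5]2` two new bonds appear. C8-C4 forms, which puts C8, C4 and the bridging nitrogen into a three-membered ring. C1-N5 forms, which puts C8, C4, C1 and N5 into a four-membered ring that shares the C8-C4 edge. C4-C1 drops to a single bond, and C8-N5 drops to a single bond. At the saddle point the reacting atoms form a ring of four atoms.

What does it cost to reach that saddle point, and where does the product lie against the reactant? A convention comes before any energy: what follows is electronic energy at B3LYP-D3(BJ)/def2-SVP in the gas phase wherever nothing else is named, with each barrier counted from the minimum at the reactant end of the path. For the climb, the calculation gives a 66.2 kcal/mol barrier in electronic energy above the minimum at the reactant end of the path at B3LYP-D3(BJ)/def2-SVP in the gas phase. For the product, it gives a 36.7 kcal/mol reaction energy in electronic energy between the minima at the two ends of the path at B3LYP-D3(BJ)/def2-SVP in the gas phase.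

What remains when the dispersion term is left out? The calculation then gives a 67.2 kcal/mol barrier in electronic energy above the minimum at the reactant end of the path at B3LYP/def2-SVP//B3LYP-D3(BJ)/def2-SVP in the gas phase. On that term, at B3LYP-D3(BJ)/def2-SVP, in electronic energy, the D3(BJ) dispersion term moves the barrier, counted from the minimum at the reactant end of the path, by 1.0 kcal/mol, which counts as about the same.

Next in line are the two levels with the triple-zeta basis set. The calculation gives a 65.3 kcal/mol barrier in electronic energy above the minimum at the reactant end of the path at M06-2X/def2-TZVP//B3LYP-D3(BJ)/def2-SVP in the gas phase, along with a 31.7 kcal/mol reaction energy in electronic energy between the minima at the two ends of the path at M06-2X/def2-TZVP//B3LYP-D3(BJ)/def2-SVP in the gas phase. As for the shift, set against B3LYP-D3(BJ)/def2-SVP, M06-2X/def2-TZVP//B3LYP-D3(BJ)/def2-SVP moves the barrier, counted from the minimum at the reactant end of the path, by 0.9 kcal/mol, which counts as about the same, both in electronic energy in the gas phase.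

The remaining level gives a 64.4 kcal/mol barrier in electronic energy above the minimum at the reactant end of the path at ωB97M-V/def2-TZVP//B3LYP-D3(BJ)/def2-SVP in the gas phase, along with a 30.7 kcal/mol reaction energy in electronic energy between the minima at the two ends of the path at ωB97M-V/def2-TZVP//B3LYP-D3(BJ)/def2-SVP in the gas phase. As for the shift, set against B3LYP-D3(BJ)/def2-SVP, ωB97M-V/def2-TZVP//B3LYP-D3(BJ)/def2-SVP lowers the barrier, counted from the minimum at the reactant end of the path, by 1.8 kcal/mol, both in electronic energy in the gas phase.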